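`C1[C@@H]2[C@H]1[C@@H:9]1[CH:4]=[N:1][C@H:5]2[N:3]=[N:6]1`

Start with the bonds C9-N6 and N3-C5 in `C1[C@@H]2[C@H]1[C@@H:9]1[CH:4]=[N:1][C@H:5]2[N:3]=[N:6]1>>C1[C@@H]2[C@H]1[CH:9]=[CH:4][N:1]=[CH:5]2.[N:6]#[N:3]`. The step drawn here, read from left to right, is a retro-Diels-Alder loss of dinitrogen from the bicyclic adduct of an azine and an alkene. The reactant is a bicyclic cage with a cyclopropane fused onto one bridge. C5 and C9 are its bridgehead carbons, and three two-atom bridges join them: N3 and N6, linked by a double bond; C4 and N1, linked by a double bond; and two carbons of the cyclopropane, whose third carbon is a methylene. C9-N6 and N3-C5 both break, and N3 and N6 make up the dinitrogen. N6-N3 is a double bond in the reactant and the triple bond of dinitrogen. C9-C4 rises to a double bond, C5-N1 rises to a double bond, and N1-C4 drops to a single bond. The other product is a six-membered ring with one nitrogen, fused to a cyclopropane. C5, C4 and C9 each carry one hydrogen; C5 and C9 each also hold a carbon of the cyclopropane. One set of geometries, optimised at B3LYP-D3(BJ)/def2-SVP, serves both levels; by reaction energy is meant the difference between the separate, relaxed molecules of the two sides; electronic energies in the gas phase are used throughout. For this step the calculation gives a reaction energy of -39.7 kcal/mol at B3LYP-D3(BJ)/def2-SVP and of -45.2 kcal/mol at B3LYP-D3(BJ)/def2-TZVP: a shift of -5.5 kcal/mol. For this class (538 counted steps), the same change of level shifts the reaction energy by -5.9 kcal/mol in the median, by -6.4 kcal/mol to -5.3 kcal/mol in eight of ten; this step is among those counted and lies inside that span. As to a further step of the class, the class's rule gives its reaction energy at B3LYP-D3(BJ)/def2-TZVP as the one at B3LYP-D3(BJ)/def2-SVP less 5.9 kcal/mol; the margin is 0.6 kcal/mol, as far as that span reaches from the median; such a margin covers the move from one level to the other and says nothing of the error left at the second. On this step: -39.7 kcal/mol less 5.9 kcal/mol gives -45.6 kcal/mol; the value computed at B3LYP-D3(BJ)/def2-TZVP is -45.2 kcal/mol, a gap of 0.4 kcal/mol, inside the margin.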